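How close can a blind look at the structures come to the barrier and the transition state of this step?

Let us begin with what the forecaster had. It saw the structures, the bonds that change, the level, the medium and the question asked, while every number of the calculation stayed hidden from it. Here is the step it looked at: `COC[C:8]1=[CH:5][CH2:6][S:2](=O)(=O)[C@H:1]1c1ccccc1>>COC/[C:8]([CH:5]=[CH2:6])=[CH:1]/c1ccccc1.O=[S:2]=O`. As drawn, from left to right, this step is a cheletropic loss of sulfur dioxide from a 3-sulfolene to a diene.

Read the drawing with me. The reactant is a five-membered ring of S2, C1, C8, C5 and C6, with a double bond between C8 and C5. S2 carries two oxygens, C1 carries a phenyl group and a hydrogen, C8 carries a methoxymethyl group, and C6 carries two hydrogens. C6-S2 and C1-S2 break, and that frees sulfur dioxide. C6-C5 rises to a double bond and C8-C1 rises to a double bond, while C5-C8 drops to a single bond.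

The forecaster thought the phenyl group on C1 should ease the climb. It reasoned that a conjugated diene and a very stable small molecule would drive the step. For the lengths, the forecaster reasoned that the phenyl group would stabilise the developing orbital on C1 as C1-S2 stretches. The forecaster expected a shorter C6-S2 at the transition state, with only hydrogens on C6. Both bonds should be clearly stretched at that point. The forecaster pictured the carbon-carbon bonds as only partly shifted toward their product values. It concluded that the transition state would be central.

Now to the calculation, energies to begin with: what follows is electronic energy at ωB97M-V/def2-TZVP on geometries from B3LYP-D3(BJ)/def2-SVP in the gas phase wherever nothing else is named, with each barrier counted from the reactant at its lowest located minimum. For the step as a whole the calculation gives a reaction energy in electronic energy between the separate, relaxed molecules of the two sides at ωB97M-V/def2-TZVP//B3LYP-D3(BJ)/def2-SVP in the gas phase that comes to 18.3 kcal/mol. The climb itself comes out as a 34.9 kcal/mol barrier in electronic energy above the reactant at its lowest located minimum at ωB97M-V/def2-TZVP//B3LYP-D3(BJ)/def2-SVP in the gas phase. The blind forecast of 33.0 kcal/mol for the barrier in electronic energy above the reactant at its lowest located minimum at ωB97M-V/def2-TZVP//B3LYP-D3(BJ)/def2-SVP in the gas phase came out 1.9 kcal/mol too low, which counts as a hit.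

Turn next to the two bonds that break, one at a time. Along the path we meet C6-S2 measuring 1.84 Å at the reactant end of the path, then C6-S2 measuring 2.24 Å at the transition state. The forecast of 2.25 Å for C6-S2 came out 0.01 Å too long, which counts as a hit. The other bond gives C1-S2 measuring 1.88 Å at the reactant end of the path, then C1-S2 measuring 2.48 Å at the transition state. The forecast of 2.55 Å for C1-S2 came out 0.07 Å too long, which counts as a hit. Side by side, C1-S2 at the transition state, 2.48 Å, is longer than C6-S2, 2.24 Å.

A length is one measure of how far a bond has come, and bond orders are a second; here charges are IAO charges and bond orders are Wiberg bond orders in the IAO basis, at B3LYP-D3(BJ)/def2-SVP. The saddle point shows a C6-S2 bond order of 0.39 at the transition state and a C1-S2 bond order of 0.25. In the carbon frame the same structure has a C6-C5 bond order of 1.35, a C8-C1 bond order of 1.33 and a C5-C8 bond order of 1.48. At sulfur the path opens with S2 with a charge of 1.89 e at the reactant end of the path and then shows S2 with a charge of 1.49 e at the transition state.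

Progress can be put in shares as well: C6-S2 stands at 50% of its change in bond order, and C1-S2 stands at 63% of its change in bond order. The two breaking bonds have made 57% of their change in bond order on average, with a synchronicity of 0.88 at the transition state. Along the path the bonds change in one stage. As for the place of the saddle point between the two ends, the blind forecast that the transition state would be central holds: this is a central transition state.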